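`FC(F)(F)c1ccc([N:2]=[N+:9]=[N-:6])cc1.c1cc([C:7]#[CH:5])ccn1>>FC(F)(F)c1ccc(-[n:2]2[n:9][n:6][c:7](-c3ccncc3)[cH:5]2)cc1`

`C[Si](C)(C)[N:2]=[N+:9]=[N-:6].c1cc([C:7]#[CH:5])ccn1>>C[Si](C)(C)[n:2]1[n:9][n:6][c:7](-c2ccncc2)[cH:5]1`

The two reactions drawn here belong to one class: read from left to right, each is a 1,3-dipolar cycloaddition of an azide to an alkyne.

The single change between the two structures lies on N2 of the azide: the 4-(trifluoromethyl)phenyl member bears a benzene ring there, and the trimethylsilyl member a silicon atom with three methyl groups. In the 4-(trifluoromethyl)phenyl member a ring carbon is bonded to N2, and the trifluoromethyl group stands on the ring carbon opposite it. In the trimethylsilyl member the silicon atom itself is bonded to N2. Each azide is an unbranched chain of three nitrogen atoms, N2, N9 and N6, drawn with a formal positive charge on N9 and a formal negative charge on N6. The partner in both reactions is an alkyne: its end carbon C5 carries a hydrogen, and its inner carbon C7 is bonded to a pyridine ring, at the ring carbon opposite the ring nitrogen. Two new bonds form, N2-C5 and N6-C7, and no bond is drawn as breaking. The varied group therefore stands directly on an atom that gains a bond. N2-N9, N9-N6 and C5-C7 remain as bonds of the new ring. Each product is a triazole with a five-membered ring. The varied group stands on N2 of that ring, the pyridine ring on C7, and C5 keeps its hydrogen.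

The zero of both barriers is the separated molecules; no structure is optimised anew in the solvent model: the geometries are the gas-phase ones; all barriers here are electronic energies from one level, B3LYP-D3(BJ)/def2-SVP; a gap is called only where it is larger than 1.0 kcal/mol. The 4-(trifluoromethyl)phenyl member's barrier stands at 15.1 kcal/mol and the trimethylsilyl member's at 16.5 kcal/mol in the gas phase; between the two lies a gap of 1.4 kcal/mol, the 4-(trifluoromethyl)phenyl member being the lower. The barriers in a conductor-like polarizable continuum model of acetonitrile are 16.2 kcal/mol for the 4-(trifluoromethyl)phenyl member and 17.6 kcal/mol for the trimethylsilyl member: the 4-(trifluoromethyl)phenyl member has the lower barrier, by 1.4 kcal/mol. Going from the gas phase to the conductor-like model of acetonitrile, the barrier of the 4-(trifluoromethyl)phenyl member moves by +1.1 kcal/mol, that of the trimethylsilyl member by +1.1 kcal/mol; the gap, the trimethylsilyl member's barrier less the 4-(trifluoromethyl)phenyl member's, stays at +1.4 kcal/mol: unchanged to the tenth. For the 420 pairs counted in this class, which 327 reactions make up, the median size of a barrier's move is 2.0 kcal/mol, that of a gap's move 0.3 kcal/mol; 0.8 kcal/mol or less is the move of eight gaps in ten; 226 of the pairs have a gap that is called in the gas phase: in the conductor-like model of acetonitrile the order is kept in 185 of these, turned round in none and too close to call in 41; this pair is one of those counted. Should a further pair of this class come up, the gap in the conductor-like model of acetonitrile is usually found within 0.8 kcal/mol of the gap in the gas phase; a barrier by itself moves by 2.0 kcal/mol in the median, at least twice as far as a gap (0.3 kcal/mol); the 0.8 kcal/mol comes from the spread of the gaps' moves and says nothing of the error of the continuum model. For this pair the gap's move is 0.0 kcal/mol: within the 0.8 kcal/mol that covers eight cases of ten; and the order stands: the lower barrier is the 4-(trifluoromethyl)phenyl member's in the gas phase and in the conductor-like model of acetonitrile.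

How often such an estimate holds was counted on some computed cases of the class; for further cases it may hold less often.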